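In `COc1cccc(/[C:1](=[CH:3]/[CH-:6][N+:4]#[C:8]C)[CH3:7])c1>>COc1cccc([C:1](/[CH:3]=[CH:6]\[N:4]=[CH:8]\C)=[CH2:7])c1` the bond to be made is H7-C8 and the bond to be broken is H7-C7. As drawn, from left to right, this step is a [1,6] shift of hydrogen from a methyl group, cis to the dipole on the far carbon of the vinyl group, to the nitrile carbon of a C-vinyl nitrile ylide, giving a 2-azatriene.

The reactant, `C[C:8]#[N+:4][CH-:6]/[CH:3]=[C:1](\[CH3:7])c1cccc(OC)c1`, is a neutral molecule drawn with two formal charges: N4 bears the positive charge and C6 the negative one. N4 is triply bonded to C8, and C8 also carries a methyl group. C6 bears one hydrogen and is singly bonded to both N4 and C3. C3 bears one hydrogen and is doubly bonded to C1. C1 carries two substituents: a benzene ring with a methoxy group meta to the point of attachment, and the methyl carbon C7, on which H7 is one of three hydrogens. Six atoms make up the chain between the two ends of the shift: C7, C1, C3, C6, N4 and C8.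

In the product, `[CH2:7]=[C:1](/[CH:3]=[CH:6]\[N:4]=[CH:8]\C)c1cccc(OC)c1`, the former H7 stands on C8 and C7 is a terminal methylene carbon. C7-C1 rises to a double bond, C1-C3 drops to a single bond, and C3-C6 rises to a double bond. C8 now bears the former H7 and the methyl group and is doubly bonded to N4, and the structure is drawn with no formal charges.

The two barriers are taken from the reactant at its lowest located minimum; one level serves throughout, B3LYP-D3(BJ)/def2-SVP in the gas phase, for geometries and harmonic frequencies too; in this class one molecule passes through the saddle point. The energy that vibrations keep at absolute zero, the zero-point energy, differs between starting point and saddle point: that difference is added to the electronic barrier. This step's barrier goes from 12.6 kcal/mol in electronic energy to 10.4 kcal/mol with zero-point energy: by -2.2 kcal/mol. In the 166 steps counted for this class the median correction is -2.2 kcal/mol, four in five from -2.5 kcal/mol to -2.0 kcal/mol; this step's correction lies inside that range. For a further step of the class: its electronic barrier less 2.2 kcal/mol, margin 0.3 kcal/mol: enough in at least four of five counted steps. On this step the rule predicts 10.4 kcal/mol, the calculation finds 10.4 kcal/mol, 0.0 kcal/mol away, inside the margin.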